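`FC(F)(F)[C:6]#[N+:5][S-:8].C[C:2](c1cccs1)=[O:3]`

One position varies in this series: the group on C6. Four groups are tried there, each on the same chain of C6, N5 and S8: the trifluoromethyl member `FC(F)(F)C#[N+][S-]`, the methyl member `CC#[N+][S-]`, the difluoromethyl member `FC(F)C#[N+][S-]` and the cyanomethyl member `N#CCC#[N+][S-]`. All four meet one partner, the ketone `CC(=O)c1cccs1`.

What do the four have in common? Written with its labels, the trifluoromethyl case runs `FC(F)(F)[C:6]#[N+:5][S-:8].C[C:2](c1cccs1)=[O:3]>>C[C@@:2]1(c2cccs2)[S:8][N:5]=[C:6](C(F)(F)F)[O:3]1`. The other three react at the same atoms. Two bonds form, C6-O3 and S8-C2. O3-C2 drops to a single bond. C6-N5 is drawn triple on the left and double on the right. The formal charges on N5 and S8 are gone from the drawn product. Every product holds a five-membered ring of two carbons, an oxygen, a nitrogen and a sulfur. C2 carries four neighbours in the product: its methyl group, the thiophene ring, O3 and S8.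

Where does the difference sit? The varied group stands directly on C6, the atom that takes up O3, and C6 and N5 lie between that group and S8. In all four members the atom bound to C6 is a carbon. That carbon bears three fluorines in the trifluoromethyl member, and two fluorines and a hydrogen in the difluoromethyl member; these two form one pair. It bears three hydrogens in the methyl member, and two hydrogens and a cyano group in the cyanomethyl member. The ketone side, with C2, O3, the methyl group and the thiophene ring, is one and the same throughout.

How high is the climb to the transition state, and does the pairing by fluorine show in it? Here the level is ωB97M-V/def2-TZVP//B3LYP-D3(BJ)/def2-SVP in the gas phase, energies are told in electronic energy and a barrier is measured from the separated molecules, save where something else is named. Across the series, in rising order of the barrier in electronic energy above the separated molecules at ωB97M-V/def2-TZVP//B3LYP-D3(BJ)/def2-SVP in the gas phase: the cyanomethyl member, 4.4 kcal/mol; the trifluoromethyl member, 6.0 kcal/mol, and the difluoromethyl member, 6.1 kcal/mol, about the same; the methyl member, 8.1 kcal/mol. Those barriers span a range of 3.7 kcal/mol between the lowest and the highest value of the barrier in electronic energy above the separated molecules at ωB97M-V/def2-TZVP//B3LYP-D3(BJ)/def2-SVP in the gas phase in the series.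

Does the reaction energy change from member to member along with the barrier? For the four ring closures, in rising order of the reaction energy in electronic energy between the separate, relaxed molecules of the two sides at ωB97M-V/def2-TZVP//B3LYP-D3(BJ)/def2-SVP in the gas phase: the trifluoromethyl member, -40.8 kcal/mol, and the cyanomethyl member, -40.2 kcal/mol, and the difluoromethyl member, -39.8 kcal/mol, about the same; the methyl member, -33.7 kcal/mol.

Now the geometry at the transition state, beginning with the new bond at sulfur. In the optimised structures, in rising order of the length of S8-C2 at the transition state: the methyl member, 2.65 Å; the cyanomethyl member, 2.80 Å; the difluoromethyl member, 2.84 Å; the trifluoromethyl member, 2.93 Å.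

Does this distance go along with the barrier?

Among the four members, in three of the five pairs that differ in both, the lower barrier in electronic energy above the separated molecules at ωB97M-V/def2-TZVP//B3LYP-D3(BJ)/def2-SVP in the gas phase goes with the longer S8-C2 distance at the transition state, in the other two with the shorter: the two do not go one way together.

The other new bond comes next.

How long is it in each pair of groups? For the two groups with fluorine, the optimised structures have C6-O3 at 1.85 Å at the transition state of the trifluoromethyl member and C6-O3 at 1.85 Å at the transition state of the difluoromethyl member. For the methyl and cyanomethyl groups, the structures have C6-O3 at 1.89 Å at the transition state of the methyl member and C6-O3 at 1.87 Å at the transition state of the cyanomethyl member.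

A length is one measure of a forming bond and a bond order is another, and the bond orders are of Wiberg's kind, in the IAO basis, at B3LYP-D3(BJ)/def2-SVP. How much of its change has each new bond made at the transition state? In rising order of the share of its change in bond order that S8-C2 has made at the transition state: the trifluoromethyl member, 22%, and the difluoromethyl member, 26%, and the cyanomethyl member, 27%, about the same; the methyl member, 34%. For the bond at oxygen, C6-O3 has covered 35% of the way to its product bond order at the transition state of the trifluoromethyl member, and C6-O3 has covered 36% of the way to its product bond order at the transition state of the difluoromethyl member. In the other pair, C6-O3 has covered 35% of the way to its product bond order at the transition state of the methyl member, and C6-O3 has covered 35% of the way to its product bond order at the transition state of the cyanomethyl member. For a side-by-side view of both new bonds in one member, at the transition state of the methyl member, C6-O3 and S8-C2 are about equally far along.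

And where on the path does that point lie? The transition state is early in all four members.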